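`CC(=O)[N-:4]/[N+:8](C)=[N:6]/C.COC(=O)O[CH:5]=[CH2:2]>>COC(=O)O[C@H:5]1[N:6](C)[N:8](C)[N:4](C(C)=O)[CH2:2]1`

`C/[N:6]=[N+:8](\C)[N-:4]C(=O)C(F)(F)F.COC(=O)O[CH:5]=[CH2:2]>>COC(=O)O[C@@H:5]1[N:6](C)[N:8](C)[N:4](C(=O)C(F)(F)F)[CH2:2]1`

One class holds both reactions shown: taken from left to right as drawn, either one is a 1,3-dipolar cycloaddition of an azimine to an alkene.

The alkene is the same in the acetyl member and the trifluoroacetyl member: C5 carries the methoxycarbonyloxy group, and C2 is a methylene end. The azimine chain of N4, N8 and N6 also recurs, with one methyl group on N8 and one on N6. On the left-hand side of each reaction stand two separate molecules, the azimine and the alkene. In the azimine, N8 bears a formal positive charge, N4 bears a formal negative charge, and N8 is double-bonded to N6. On the right-hand side stands one molecule with a five-membered ring of three nitrogen atoms and two carbon atoms, and it bears no formal charges. Two bonds form in each reaction, N6-C5 and N4-C2, and these close the ring. N6-N8 drops to a single bond, and C5-C2 drops to a single bond. The one group that is changed is the acyl group on N4: an acetyl group in the acetyl member, a trifluoroacetyl group in the trifluoroacetyl member. On each side its carbonyl carbon is bonded directly to N4, an atom that gains a new bond. The three fluorine atoms of the trifluoroacetyl member sit further off, on the carbon bonded to the carbonyl carbon, and the acetyl member has three hydrogen atoms there.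

Lower means further towards the negative; at 1.0 kcal/mol or less apart, two reaction energies are too close to call; the four numbers rest on the structures optimised in the gas phase; both reaction energies are defined alike: the difference between the separate, relaxed molecules of the two sides, with the left-hand side subtracted; the reaction energies compared are electronic ones, from the single level B3LYP-D3(BJ)/def2-SVP.

The reaction energies in the gas phase are -54.0 kcal/mol (the acetyl member) and -52.9 kcal/mol (the trifluoroacetyl member); the acetyl member's reaction energy is the lower of the two, by 1.1 kcal/mol.

In a conductor-like polarizable continuum model of acetonitrile the reaction energy of the acetyl member is -48.1 kcal/mol and that of the trifluoroacetyl member -45.2 kcal/mol, so that the acetyl member lies 2.9 kcal/mol lower.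

Run the trifluoroacetyl member's reaction forwards and the acetyl member's backwards, on paper: the energy of that exchange is the trifluoroacetyl member's reaction energy less the acetyl member's.

Between the gas phase and the conductor-like model of acetonitrile the shifts in reaction energy are +5.9 kcal/mol for the acetyl member, +7.7 kcal/mol for the trifluoroacetyl member; the difference between the two changes by 1.8 kcal/mol, from +1.1 kcal/mol to +2.9 kcal/mol.

The count for this class covers 289 pairs built from 214 reactions: one reaction energy shifts by 6.1 kcal/mol and a pair's difference by 1.0 kcal/mol (median sizes); in eight pairs out of ten the difference changes by 1.7 kcal/mol at most; a lower member is named in the gas phase in 224 pairs; in the conductor-like model of acetonitrile that member stays lower in 193, gives way in 1, and the call is too close in 30; this pair is part of that count.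

For a pair of the class that was not counted, take the difference as it stands in the gas phase and use that value in the conductor-like model of acetonitrile: eight pairs out of ten stay within 1.7 kcal/mol; the lower member stays the lower in 193 of 224 pairs that can be ranked; for a single reaction energy the median shift is 6.1 kcal/mol, two times the difference's 1.0 kcal/mol or more; whether the continuum model is right in itself, these counts do not say.

Held against that rule, this pair's difference changes by 1.8 kcal/mol, outside the rule's 1.7 kcal/mol; the ranking is the same both times: the acetyl member lies lower in the gas phase and in the conductor-like model of acetonitrile.

How often such an estimate holds was counted on some computed cases of the class; for further cases it may hold less often.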